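Which bonds have to be made and broken in `C[Si:5](C)(C)[CH2:3][C:4](Oc1ccccc1)=[O:7]>>C[Si:5](C)(C)[O:7][C:4](Oc1ccccc1)=[CH2:3]`?

As drawn, from left to right, this step is a 1,3-shift of a silyl group from carbon to oxygen.

One bond forms, Si5-O7, and one breaks, Si5-C3. Two other bonds among these four labelled atoms change their order: C3-C4 rises to a double bond, and C4-O7 drops to a single bond.

What does the starting molecule carry at these atoms? The reactant is the phenyl ester of trimethylsilylacetic acid. C3 is a methylene carbon with two hydrogens, and it is bonded to Si5 and to C4. Si5 bears three methyl groups beside C3. C4 is the carbonyl carbon: it has its double bond to O7, its single bond to C3, and a single bond to the oxygen of the phenoxy group.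

Which parts stay as they are? The three methyl groups remain on Si5, the two hydrogens remain on C3, and the phenoxy group remains on C4, with its ring of six carbons as drawn on both sides.

What is new in the product? C3 is now a terminal methylene carbon, joined to C4 by the new double bond, and it bears no silicon. O7 now bears the trimethylsilyl group, and C4 carries two singly bonded oxygens, O7 and the phenoxy oxygen.

What kind of change is this overall? One molecule gives one molecule, both sides hold the same atoms, and neither side carries a formal charge.

Gas phase, electronic energies, barriers from the reactant at its lowest located minimum; the geometries come from B3LYP-D3(BJ)/def2-SVP.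

37.4 kcal/mol at M06-2X/def2-TZVP, 36.8 kcal/mol at ωB97M-V/def2-TZVP: this step's barrier moves by -0.6 kcal/mol between the two.

For that change the class's median is -0.6 kcal/mol over 118 steps computed alike; eight of ten lie between -0.9 kcal/mol and -0.4 kcal/mol; this step lies inside that span.

For a next step of this class computed alike: add the class's median to the barrier at M06-2X/def2-TZVP and allow for 0.3 kcal/mol: in eight of ten or more of these steps the sum lay that near the barrier at ωB97M-V/def2-TZVP.

For this step the sum is 36.8 kcal/mol and the barrier at ωB97M-V/def2-TZVP 36.8 kcal/mol: 0.0 kcal/mol apart, within the allowance; with nothing added the two barriers lie 0.6 kcal/mol apart; this step is one of the 118 steps counted.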